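In the reactant `[H]/N=C\[N:3](N)[O:5][CH:2](C)C` the secondary carbon C2 carries two methyl groups and one hydrogen and is bonded to the oxygen O5. That oxygen is bonded in turn to the nitrogen N3. N3 bears two further groups: an amino group and the carbon of a carbon-nitrogen double bond whose nitrogen carries a hydrogen. In the product `[H]/N=C\[N+:3](N)([O-:5])[CH:2](C)C` the same isopropyl carbon sits on N3, which is now drawn with four substituents and a positive formal charge, while O5 keeps only its bond to N3 and is drawn with a negative formal charge. Two bonds change: C2-N3 forms and C2-O5 breaks. The nitrogen-oxygen bond is drawn single on both sides, so the carbon moves from one end of that bond to the other.

From the structures alone, the forecaster reasoned that the product should lie above the reactant in energy, since separated charges would appear with nothing but the adjacent framework to support them. It reasoned that the two methyl groups on the migrating carbon would help a bridged arrangement with weak partial bonds to both ends. The forecaster pictured N3 as a poor nucleophile, since its lone pair would be shared with the neighbouring double bond. The forecaster therefore expected a single passage with no intermediate. The cleavage of the bond to oxygen was expected to run before the making of the bond to nitrogen. The forecaster argued that a costly product should place the transition state close to the product end. It reasoned that a constrained three-centred arrangement and a costly outcome would combine into the height of the barrier.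

Two conventions are needed to follow the path. For the energies, energies are given in electronic energy at B3LYP-D3(BJ)/def2-SVP in the gas phase, unless something else is named, and a barrier is counted from the minimum at the reactant end of the path. For the bonds, the bond orders are of Wiberg's kind, in the IAO basis.

The place to start is the position of C2 relative to its two neighbours close to the reactant end of the stretch: 6% into the stretch of the path in which the bonds change, the electronic energy at B3LYP-D3(BJ)/def2-SVP in the gas phase stands at 34.0 kcal/mol above the minimum at the reactant end of the path; C2-N3 is 2.14 Å long (bond order 0.01), C2-O5 is 1.70 Å long (0.80). The next thing to look at is the same pair of distances and bond orders near the middle of the stretch, where 49% into that stretch the energy stands at 65.4 kcal/mol; C2-N3 is 2.02 Å long (bond order 0.16), C2-O5 is 1.91 Å long (0.56).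

Where does the top of the path lie? According to the calculation, the transition state comes at 70% of the stretch of the path in which the bonds change. At this top, C2-O5 is further along than C2-N3 at the transition state. Regarding position, the blind forecast that the transition state would be late holds: judged by how far the bond changes have come, the transition state is late.

How far along does each bond reach its midpoint? For the breaking bond, C2-O5 is half changed at 54% of the stretch of the path in which the bonds change; for the forming bond, C2-N3 is half changed at 73% of that stretch. Concerning the sequence, the blind forecast that C2-O5 would change before C2-N3 along the path has the numbers leaning in its favour: they put C2-O5 ahead, though not by enough on every measure for a firm call. The forecast that the path would run in one stage holds: the path runs in one stage.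

How high is the climb? The path's own top corresponds to a 71.1 kcal/mol barrier in electronic energy above the minimum at the reactant end of the path at B3LYP-D3(BJ)/def2-SVP in the gas phase. A single-point energy on the same geometries yields a 70.3 kcal/mol barrier in electronic energy above the minimum at the reactant end of the path at ωB97M-V/def2-TZVP//B3LYP-D3(BJ)/def2-SVP in the gas phase. As to the height, the blind forecast of 48.0 kcal/mol for the barrier in electronic energy above the minimum at the reactant end of the path at B3LYP-D3(BJ)/def2-SVP in the gas phase lies 23.1 kcal/mol under the calculated value.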